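What has to be known before any number is allowed in? Begin with the drawing, and take the methyl member: `C/[CH:6]=[CH:3]/[CH:8]=[CH2:9].O=C1C=C(F)C(=O)[CH:7]=[CH:2]1>>C[C@H:6]1[CH:3]=[CH:8][CH2:9][C@H:2]2C(=O)C=C(F)C(=O)[C@@H:7]12`. On the diene `[CH2:9]=[CH:8]/[CH:3]=[CH:6]/C`, the end C9 is a methylene end and carries no group, while the other end, C6, bears the methyl group. On the dienophile `O=C1[CH:2]=[CH:7]C(=O)C(F)=C1`, C2 and C7 each carry one hydrogen and each is joined to a carbonyl carbon. The fluorine stands on the ring's other double bond.

Two bonds form, C9-C2 and C6-C7. C2-C7, C9-C8 and C3-C6 drop to single bonds, and C8-C3 rises to a double bond. At the transition state the reacting atoms form a ring of six atoms.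

What differs from member to member? Only the group on C6, which is itself a reacting atom: `[CH2:9]=[CH:8]/[CH:3]=[CH:6]/C(F)(F)F` has the trifluoromethyl group there, `[CH2:9]=[CH:8]/[CH:3]=[CH:6]/Br` the bromo group and `[CH2:9]=[CH:8]/[CH:3]=[CH:6]/F` the fluoro group. As drawn, the members fall into two pairs: a carbon is attached to C6 in the methyl and trifluoromethyl members, a halogen in the bromo and fluoro members.

The open questions are how high each climb is, and which other quantity moves with it from member to member. Two conventions have to stand before any answer. What follows is electronic energy at ωB97M-V/def2-TZVP on geometries from B3LYP-D3(BJ)/def2-SVP in the gas phase wherever nothing else is named, with each barrier counted from the separated molecules. Further, by bond order is meant the Wiberg bond order in the IAO basis, by charge the IAO charge, at B3LYP-D3(BJ)/def2-SVP.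

How high, then, are the climbs? The calculation ranks them, in rising order of the barrier in electronic energy above the separated molecules at ωB97M-V/def2-TZVP//B3LYP-D3(BJ)/def2-SVP in the gas phase: the methyl member, 10.8 kcal/mol; the fluoro member, 13.4 kcal/mol, and the bromo member, 13.7 kcal/mol, about the same; the trifluoromethyl member, 15.9 kcal/mol. The series spans a range of 5.1 kcal/mol between the lowest and the highest value of the barrier in electronic energy above the separated molecules at ωB97M-V/def2-TZVP//B3LYP-D3(BJ)/def2-SVP in the gas phase in the series. Where on the path does the transition state lie? The transition state is early in all four members.

Now the reaction energies. They come, in rising order of the reaction energy in electronic energy between the separate, relaxed molecules of the two sides at ωB97M-V/def2-TZVP//B3LYP-D3(BJ)/def2-SVP in the gas phase: the fluoro member, -45.6 kcal/mol; the bromo member, -44.4 kcal/mol; the methyl member, -42.3 kcal/mol, and the trifluoromethyl member, -42.3 kcal/mol, about the same. Does the reaction energy go along with the barrier here?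

Among the four members, in two of the four pairs that differ in both, the lower barrier in electronic energy above the separated molecules at ωB97M-V/def2-TZVP//B3LYP-D3(BJ)/def2-SVP in the gas phase goes with the lower reaction energy between the separate, relaxed molecules of the two sides, in the other two with the higher: the two do not go one way together; in one further pair the barrier differs though the reaction energy does not.

How evenly do the two new bonds change at the transition state? The measure for this is the synchronicity, and the optimised structures give it, in rising order of the synchronicity at the transition state: the methyl member, 0.64; the bromo member, 0.75; the fluoro member, 0.82; the trifluoromethyl member, 0.90. Bond by bond, at the transition state of the methyl member, C6-C7 is less advanced than C9-C2, and at the transition state of the bromo member, C6-C7 is less advanced than C9-C2.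

The new bond at the carbon bearing the group deserves its own look, and the optimised structures place it, in rising order of the length of C6-C7 at the transition state: the trifluoromethyl member, 2.32 Å, and the fluoro member, 2.35 Å, about the same; the bromo member, 2.41 Å; the methyl member, 2.55 Å. Does the C6-C7 distance at the transition state go along with the barrier?

Among the four members, in every pair that differs in both, the lower barrier in electronic energy above the separated molecules at ωB97M-V/def2-TZVP//B3LYP-D3(BJ)/def2-SVP in the gas phase goes with the longer C6-C7 distance at the transition state; in one further pair the barrier differs though that distance does not.

Now the atom that bears the group, C6, whose charge stands, in rising order of the charge on C6 at the transition state: the bromo member, -0.18 e, and the trifluoromethyl member, -0.16 e, about the same; the methyl member, -0.05 e; the fluoro member, 0.20 e. Does the charge on C6 at the transition state go along with the barrier?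

Among the four members, in three of the four pairs that differ in both, the lower barrier in electronic energy above the separated molecules at ωB97M-V/def2-TZVP//B3LYP-D3(BJ)/def2-SVP in the gas phase goes with the more positive charge on C6 at the transition state, in the other one with the more negative; in one further pair the barrier differs though that charge does not.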